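Which groups sit on or next to the reacting atoms? In `O=c1o[cH:3][c:9](C(F)(F)F)[cH:6][cH:2]1.CO[C:1]#[CH:8]>>CO[C:1]1=[CH:8][C@H:2]2C(=O)O[C@@H:3]1[C:9](C(F)(F)F)=[CH:6]2` the trifluoromethyl group stands on C9, between C3 and C6. C3 also holds the ring oxygen, and C2 is joined to the carbonyl carbon. In the partner `[CH:8]#[C:1]OC` the methoxy group sits on C1, while C8 carries a hydrogen. C2-C8 forms and C3-C1 forms.

What is changed? The methoxy member starts from `CO[c:9]1[cH:6][cH:2]c(=O)o[cH:3]1`, with a methoxy group on C9 in place of the trifluoromethyl group; the partner stays the same. C9 forms no new bond of its own. It stands next to C3, one of the two atoms of the ring that do.

What should this change do? The forecaster pictured the ring as an electron-poor diene and the alkyne as an electron-rich partner. It reasoned that lowering the empty orbital of the ring should lower the barrier. The forecaster reasoned that a methoxy group on C9 would feed density into the ring and raise that orbital. It reasoned that a trifluoromethyl group there would withdraw density and lower the orbital. The forecaster expected the trifluoromethyl member to have the lower barrier, and it guessed a figure for the gap.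

Unless something else is named, an energy here is an electronic energy at ωB97M-V/def2-TZVP on geometries from B3LYP-D3(BJ)/def2-SVP in the gas phase, and a barrier is counted from the separated molecules. On the order of the two barriers, the blind forecast that the trifluoromethyl member would have the lower barrier does not hold: the barrier in electronic energy above the separated molecules at ωB97M-V/def2-TZVP//B3LYP-D3(BJ)/def2-SVP in the gas phase for the trifluoromethyl member, 21.3 kcal/mol, is higher than that for the methoxy member, 20.1 kcal/mol. The blind forecast of 4.0 kcal/mol for the gap by which the trifluoromethyl member would lie below the other, both barriers taken in electronic energy above the separated molecules at ωB97M-V/def2-TZVP//B3LYP-D3(BJ)/def2-SVP in the gas phase, came out 5.2 kcal/mol too large. In the calculation, the barrier in electronic energy above the separated molecules at ωB97M-V/def2-TZVP//B3LYP-D3(BJ)/def2-SVP in the gas phase of the methoxy member lies 1.2 kcal/mol below that of the trifluoromethyl member.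

What do the two transition states look like? The bond orders are of Wiberg's kind, in the IAO basis and the charges are IAO charges, at B3LYP-D3(BJ)/def2-SVP. The bond to ask about now is the one beside the change, C3-C1, at the atom next to C9. C3-C1 at the transition state of the methoxy member, 2.06 Å, is shorter than that bond at the transition state of the trifluoromethyl member, 2.13 Å. The other new bond is C2-C8, at the ring carbon joined to the carbonyl carbon. C2-C8 at the transition state of the trifluoromethyl member, 2.36 Å, is shorter than that bond at the transition state of the methoxy member, 2.51 Å.

How do the two bonds stand within each member? C2-C8 at the transition state of the trifluoromethyl member, 2.36 Å, is longer than C3-C1, 2.13 Å, and C2-C8 at the transition state of the methoxy member, 2.51 Å, is longer than C3-C1, 2.06 Å. C3-C1 is further along than C2-C8 at the transition state of the methoxy member. As for the place on the path, the transition state is early in both members.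

What sits on the reacting atoms? On the ring side, the charge on C3 at the transition state of the trifluoromethyl member, 0.11 e, is more positive than that at the transition state of the methoxy member, 0.03 e. On the alkyne side, the charge on C8 at the transition state of the methoxy member, -0.32 e, is more negative than that at the transition state of the trifluoromethyl member, -0.29 e. The two members are about the same in the charge on C2 and the charge on C1, all at the transition state.

Where does the step end? The trifluoromethyl member closes to `COC1=C[C@@H]2C=C(C(F)(F)F)[C@H]1OC2=O` and the methoxy member to `COC1=C[C@H]2C=C(OC)[C@@H]1OC2=O`. For these two ends, the reaction energy in electronic energy between the separate, relaxed molecules of the two sides at ωB97M-V/def2-TZVP//B3LYP-D3(BJ)/def2-SVP in the gas phase for the trifluoromethyl member, -50.7 kcal/mol, is higher than that for the methoxy member, -55.2 kcal/mol. A second pair of barriers stands beside the first, and the barrier in electronic energy above the separated molecules at B3LYP-D3(BJ)/def2-SVP in the gas phase for the trifluoromethyl member, 17.2 kcal/mol, is higher than that for the methoxy member, 15.7 kcal/mol.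

Does the C3-C1 distance at the transition state go along with the barrier in this pair?

In this pair the lower barrier in electronic energy above the separated molecules at ωB97M-V/def2-TZVP//B3LYP-D3(BJ)/def2-SVP in the gas phase goes with the shorter C3-C1 distance at the transition state.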